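Notes to self, structures before anything else: `C[C:7](=[C:8]=N)[NH2:11].[H]/[N:10]=[CH:1]\C>>[H]/N=[C:8](/[C:7](C)=[N:11]/[H])[CH:1](C)[NH2:10]` is the first reaction, and `N[N:14]=[C:6]=O.N[CH:4]=[O:3]>>N[N:14]1[C:6](=O)[O:3][CH:4]1N` is the second reaction.

Start with the first reaction and read what goes in. `C[C:7](=[C:8]=N)[NH2:11]` is a ketenimine with a methyl group and an amino group on C7. C7 is doubly bonded to C8, and C8 is doubly bonded again to a terminal nitrogen that carries one hydrogen. C8 is therefore the middle carbon of a pair of cumulated double bonds. N11 is the amino nitrogen, and H11 is one of its two hydrogens. Beside the ketenimine stands `[H]/[N:10]=[CH:1]\C`, a small imine: C1 carries a hydrogen and a methyl group and is doubly bonded to N10, and N10 carries one hydrogen of its own.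

Which bonds have to change? C8-C1 forms, the one new bond between carbons. N10-H11 forms and N11-H11 breaks: H11 leaves the amino nitrogen of the ketenimine and ends on the imine nitrogen. C7-C8 drops to a single bond, C7-N11 rises to a double bond, and C1-N10 drops to a single bond. Walk the labels around: C8, C7, N11, H11, N10, C1 and back to C8. At the transition state these reacting atoms form a ring of six atoms.

The terminal nitrogen on C8 keeps its hydrogen and its double bond, and both methyl groups stay where they are. What is there at the end that was not there at the start? The cumulated double bonds are gone. C8 now sits between C7 and C1 in a carbon chain. C7 is an imine carbon with its methyl group and a double bond to N11, which has one hydrogen left. C1 is a saturated carbon with its hydrogen, its methyl group and an amino group built on N10. The end molecule holds two imine groups on neighbouring carbons and one amino group.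

The level is ωB97M-V/def2-TZVP on geometries from B3LYP-D3(BJ)/def2-SVP in the gas phase throughout; each barrier is counted from the separated molecules. A frequency calculation at B3LYP-D3(BJ)/def2-SVP gives the zero-point and thermal terms; the temperature is 298.15 K.

The first reaction's barrier in kcal/mol: electronic energy 18.1; with zero-point energy 18.2; enthalpy 17.2; free energy (harmonic, 1 atm) 30.4; free energy (low modes after Grimme, 1 M) 29.0.

The second drawing holds other atoms altogether. `N[N:14]=[C:6]=O` is an isocyanate with an amino group on N14: N14 is doubly bonded to C6, and C6 carries a doubly bonded oxygen of its own. Next to it, `N[CH:4]=[O:3]` is formamide: C4 carries a hydrogen and an amino group and is doubly bonded to O3.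

Read the bonds the same way. N14-C4 forms and C6-O3 forms, two new bonds between the partners. C4-O3 drops to a single bond, and N14-C6 drops to a single bond. The reacting atoms N14, C6, O3 and C4 form a ring of four atoms at the transition state.

The drawn end molecule holds a ring of four atoms, with N14 bonded to C6 and C4, and O3 bonded to C6 and C4. C6 keeps its doubly bonded oxygen, N14 keeps its amino group, and C4 keeps its hydrogen and its amino group. Every hydrogen stays on the atom it started on: they sit on the two amino groups and on C4.

From electronic energy to free energy, the second reaction's barrier in kcal/mol reads 19.1 (electronic energy), 20.9 (zero-point energy added), 19.7 (enthalpy), 33.1 (free energy, harmonic, 1 atm), 31.2 (free energy, low modes after Grimme, 1 M).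

At 298.15 K a move of the standard state from 1 atm to 1 M takes 1.9 kcal/mol (RT ln 24.46) off both free-energy barriers: two molecules become one saddle point in each reaction. The low modes' treatment after Grimme moves the first reaction's barrier by about +0.5 and the second's by about +0.1 kcal/mol in the last step, apart from the standard state.

Now both drawings at once. Each starts with a molecule that has a pair of cumulated double bonds around a central carbon, and in each that central carbon gains a new bond to the partner. In each, the partner brings a double bond from carbon to a heteroatom, and that bond ends up single. They part ways in what they build: an open chain in the first drawing, a ring with an oxygen in it in the second. The first drawing holds methyl groups and no oxygen; the second holds two oxygens and no methyl group. Read across the two drawings, in the first reaction a hydrogen is among the atoms whose bonds form or break, in the second reaction none is; both start from two molecules and end as one; the two are paired because their electronic barriers lie within 5.0 kcal/mol, their heavy atoms within three, they share no molecule and are not of one class.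

The two barriers, within 1.0 kcal/mol of each other in electronic energy, lie 2.2 kcal/mol apart in free energy (low modes after Grimme, 1 M), the second reaction's the higher.

Step by step, the first reaction's barrier less the second's changes by -1.7 with zero-point energy, by +0.2 on the way to enthalpy, by -0.2 on the way to free energy and by +0.5 kcal/mol in the last step: together -1.2 kcal/mol, from -1.0 kcal/mol in electronic energy to -2.2 kcal/mol in free energy (low modes after Grimme, 1 M); a plus raises the first reaction's barrier against the second's.

No other step moves the gap as far as zero-point energy does; that step leads in 57 of every 100 pairs of this kind (a hydrogen at the changing bonds in one reaction alone; both from two molecules to one) chosen as this one is, computed alike, in which one step leads at all.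

Adding zero-point energy moves the first reaction's barrier by +0.1 and the second reaction's by +1.8 kcal/mol: the first reaction's step is the lower.

The N11-H11 bond that breaks sits in the amino group on C7 of the ketenimine, and H11 goes over to N10.

The drawings show eleven bonds to hydrogen at the start of the first reaction and five at the start of the second.

Above 2,500 cm-1 the first reaction has eleven modes in the two separate molecules and ten at the saddle point, the second five and five; in both the first count equals the number of bonds to hydrogen atoms; in the first reaction one bond to hydrogen breaks, N11-H11, and one such mode is missing at the saddle point; in the second reaction none breaks and none is missing.

The modes above 2,500 cm-1 move the first reaction's barrier by -5.0 and the second's by +0.3 kcal/mol: the first reaction's part is the lower; all other modes together move the first's by +5.1 and the second's by +1.5 kcal/mol.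

What the modes above 2,500 cm-1 take in the first reaction, all other modes together about give back.

The zero-point step is the lower where a hydrogen is among the atoms whose bonds form or break, as in 67 of 100 pairs of this kind; here every pair of the kind is counted, whichever step leads, and only the two zero-point steps are compared.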